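Which bonds change when `CC1(C)C[CH:4](C)[C:7]1(N)[OH:1]` opens to `CC(C)(C[CH2:4]C)[C:7](N)=[O:1]`, and how high is the barrier of this step?

C4-H1 has to be made, O1-H1 and C4-C7 have to be broken, and C7-O1 rises to a double bond. A class means here the same pattern of bonds that form, break or change their order, between the same elements; its members are steps of two public data sets, computed anew.

The reactant is a substituted cyclobutane. Its four ring atoms are C4, C7, a methylene carbon and a quaternary carbon that carries two methyl groups. C7 has its two ring bonds to C4 and to the quaternary carbon, and it carries an amino group and a hydroxyl group. The oxygen of that hydroxyl group is O1, and its hydrogen is H1. C4 has its two ring bonds to C7 and to the methylene carbon, and it carries a methyl group and one hydrogen. The bond that breaks in the ring is C4-C7, and both of its carbons bear substituents. O1 and C4 are both bonded to C7, so H1 passes between two neighbours of C7. The methylene carbon, the quaternary carbon and the amino nitrogen take part in no bond change. At the saddle point the reacting atoms C4, C7, O1 and H1 form a ring of four atoms.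

Reactant and product are isomers: no atom enters or leaves. The product is an open-chain primary amide. C7 is now its carbonyl carbon, double-bonded to O1 and still bearing the amino group and the quaternary carbon. C4 now bears the former H1 as a second hydrogen and is the middle carbon of a propyl chain on the quaternary carbon.

Counted from the minimum at the reactant end of the path: electronic energies, gas phase, geometries from B3LYP-D3(BJ)/def2-SVP throughout. This step's barrier reads 57.7 kcal/mol at M06-2X/def2-TZVP and 56.8 kcal/mol at ωB97M-V/def2-TZVP, a move by -0.9 kcal/mol. The class's own record, 194 steps computed alike: a median move of -0.3 kcal/mol, eight of ten from -1.2 kcal/mol to 0.0 kcal/mol: this step lies inside that span. A small median move, -0.3 kcal/mol: what counts on a next step of this class computed alike is the allowance, 0.9 kcal/mol around the barrier at M06-2X/def2-TZVP with the median added: it held in eight of ten or more of these steps. For this step the sum is 57.4 kcal/mol and the barrier at ωB97M-V/def2-TZVP 56.8 kcal/mol: 0.6 kcal/mol apart, within the allowance; without the median added the miss is 0.9 kcal/mol; this step is itself among the 194 steps counted.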